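Question: when `C[C:8](=[O:6])[O:5][C@H:2]([CH2:4]C(F)(F)F)C(C)=O` loses acetic acid, what barrier leads to the Z-alkene, what barrier leads to the E-alkene, and how do the two transition states compare?

C2 bears the acetyl group, the ester oxygen O5 and one hydrogen, and it is joined to C4. C4 is a methylene carbon that bears the trifluoromethyl group, and one of its two hydrogens is H4. O5 leads to the ester carbon C8, which bears a methyl group and the carbonyl oxygen O6. Counting from C2 through O5, C8, O6 and H4 to C4 gives a ring of six atoms, and the reacting atoms form such a ring at both transition states.

As drawn, the Z-alkene path is `CC(=O)[C@H:2]([O:5][C:8](C)=[O:6])[CH2:4]C(F)(F)F>>C[C:8]([OH:6])=[O:5].CC(=O)/[CH:2]=[CH:4]\C(F)(F)F`. The E-alkene path is drawn from the mirror image, `CC(=O)O[C@@H](CC(F)(F)F)C(C)=O`, and is `CC(=O)[C@@H:2]([O:5][C:8](C)=[O:6])[CH2:4]C(F)(F)F>>C[C:8]([OH:6])=[O:5].CC(=O)/[CH:2]=[CH:4]/C(F)(F)F`. The hand drawn is arbitrary: either enantiomer can take either path. The same bonds change on both paths: H4-O6 forms, H4-C4 breaks and C2-O5 breaks. As drawn, O5-C8 rises to a double bond, C8-O6 drops to a single bond and C4-C2 rises to a double bond. The paths go by the name of their alkene. The acetyl group and the trifluoromethyl group stand on the same side of the new double bond in the Z-alkene and on opposite sides in the E-alkene. Both transition states are s-cis, with the oxygen of the acetyl group on the same side of its bond to C2 as the forming C4-C2 double bond.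

The forecaster reasoned that the electronic effects would be the same on both paths. It reasoned that the difference would be mainly a matter of space and slightly one of conjugation. On the Z-alkene path the two groups should be driven toward each other as the ring flattened and the C4-C2 bond shortened. The forecaster pictured the fluorines and the acetyl group forced into a near-eclipsed arrangement there, with lone-pair repulsion between fluorine and the carbonyl oxygen. On the E-alkene path the two groups would be apart, and each would sit in the plane of the developing alkene. The ketone carbonyl should also have more conjugation with the emerging double bond on that path. The forecaster expected that the E-alkene path would have the lower barrier, and that the gap would be the cost of a cis arrangement of two such groups.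

For the energies, unless something else is named, an energy here is an electronic energy at ωB97M-V/def2-TZVP on geometries from B3LYP-D3(BJ)/def2-SVP in the gas phase and a barrier is counted from the reactant at its lowest located minimum. The blind forecast that the E-alkene path would have the lower barrier holds: the barrier in electronic energy above the reactant at its lowest located minimum at ωB97M-V/def2-TZVP//B3LYP-D3(BJ)/def2-SVP in the gas phase on the Z-alkene path, 56.6 kcal/mol, is higher than that on the E-alkene path, 50.8 kcal/mol. On the size of the gap, the blind forecast of 3.0 kcal/mol for the gap by which the E-alkene path would lie below the other, both barriers taken in electronic energy above the reactant at its lowest located minimum at ωB97M-V/def2-TZVP//B3LYP-D3(BJ)/def2-SVP in the gas phase, came out 2.8 kcal/mol too small. The E-alkene path is favoured over the Z-alkene path, of the paths computed, and the barrier in electronic energy above the reactant at its lowest located minimum at ωB97M-V/def2-TZVP//B3LYP-D3(BJ)/def2-SVP in the gas phase of the Z-alkene path lies 5.8 kcal/mol above that of the E-alkene path.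

Now the transition states themselves. By bond order is meant the Wiberg bond order in the IAO basis, at B3LYP-D3(BJ)/def2-SVP. Along the reaction path, the transition state is central in both paths. Each path then has its own account of how far its bonds have come. H4-O6, H4-C4 and C2-O5 are about equally far along at the E-alkene transition state. At the Z-alkene transition state, C2-O5 and H4-C4 are about equally far along. Compared bond by bond, the two paths are about the same in the H4-O6 distance, the H4-C4 distance, the C2-O5 distance, the share of its change in bond order that H4-O6 has made, the share of its change in bond order that H4-C4 has made and the share of its change in bond order that C2-O5 has made, all at the transition state.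

Beyond the saddle points lie the separated products. The reaction energy in electronic energy between the separate, relaxed molecules of the two sides at ωB97M-V/def2-TZVP//B3LYP-D3(BJ)/def2-SVP in the gas phase on the Z-alkene path, 24.9 kcal/mol, is higher than that on the E-alkene path, 19.8 kcal/mol. Finally, the geometry optimisations carry barriers of their own: the barrier in electronic energy above the reactant at its lowest located minimum at B3LYP-D3(BJ)/def2-SVP in the gas phase on the Z-alkene path, 51.9 kcal/mol, is higher than that on the E-alkene path, 46.6 kcal/mol.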